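At the reactant end of the path no bond has begun to change, and the reaction as drawn is `COC(OC)/[N:9]=[C:6](\C)[N-:4][N+:1]#[C:7]C>>COC(OC)[n:9]1[c:7](C)[n:1][n:4][c:6]1C`. The step drawn here, read from left to right, is a ring closure of an N-imidoyl nitrile imine to a 4H-1,2,4-triazole.

The reactant is an open chain and holds no ring. Its reacting atoms can be read along that chain from one end to the other. C7 carries a methyl group and is triply bonded to N1. N1 bears the formal positive charge and is singly bonded to N4, which bears the formal negative charge. N4 is singly bonded to C6. C6 carries a second methyl group and is doubly bonded to N9. N9 carries the dimethoxymethyl group, whose carbon holds one hydrogen and two methoxy groups. The two formal charges sit on neighbouring nitrogen atoms and cancel, so the molecule is neutral overall.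

The chain of five atoms has C7 and N9 at its ends, and these two atoms are the ones that become joined. C7-N9 forms, and this new bond closes the chain on itself. No bond is marked as breaking in the drawing. The remaining changes are changes of bond type within the chain. C7-N1 goes from the triple bond of the reactant to a double bond in the product. N4-C6 rises to a double bond. C6-N9 drops to a single bond. The link between the two neighbouring nitrogen atoms is drawn single on both sides.

The product is a five-membered ring of three nitrogen atoms and two carbon atoms, and it carries no formal charges. Written with localised bonds, the ring has one double bond on each side of the nitrogen pair. Each substituent stays on the atom that carried it in the reactant. N9 keeps the dimethoxymethyl group and now has C7 and C6 as its ring neighbours. Each of these two ring carbons bears a methyl group, so N9 and its substituent stand between two methyl-bearing carbons. The two remaining ring nitrogen atoms, N1 and N4, carry no substituent.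

How far a bond has come means the share that it has made of its change in Wiberg bond order between the path's two ends; energies are electronic, at B3LYP-D3(BJ)/def2-SVP, in the gas phase, counted from the minimum at the reactant end of the path. 3.2 kcal/mol up to the saddle point, -54.1 kcal/mol from end to end of the path. At the saddle point C7-N9 measures 2.53 Å (bond order 0.14). The 39 steps of its class, computed alike, have a median of 11% for how far the forming bond has come at the saddle point, and eight of ten lie between 10% and 12%; here it is 7%: this step lies under the lower end of that span. Of these steps the half with a reaction energy of -50.8 kcal/mol or under has its saddle points at a median of 11%, the other half at 11%: within a point of each other: in this class the two halves do not part; this step is of the more downhill half. Its class beside two others computed alike, in the order of their median reaction energies; each gives that median and the median of how far the bonds have come at the saddle points: this step's own class, 39 steps: -50.8 kcal/mol, 11%; 144 steps of the kind a Chapman rearrangement: -18.8 kcal/mol, 46%; 78 steps of the kind a selenoxide syn elimination: -6.5 kcal/mol, 46%. Eight of ten or more of the steps of this step's class keep within one point of its median; allow for as much on a next step of the class.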